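Reacting atoms and their groups, straight from the drawing: `CC[C:4](C)=[N+:5]=[N-:3].COC[N:1]=[CH2:2]>>CC[C@:4]1(C)[N:5]=[N:3][N:1](COC)[CH2:2]1`. As drawn, from left to right, this step is a 1,3-dipolar cycloaddition of a diazo compound to an imine. In the diazo compound, `CC[C:4](C)=[N+:5]=[N-:3]`, C4 carries an ethyl group and a methyl group and no hydrogen. C4 is double-bonded to N5, which is double-bonded in turn to the terminal N3; the formal charges are plus on N5 and minus on N3. In the imine, `[CH2:2]=[N:1]COC`, N1 carries a methoxymethyl group, and its double bond runs to C2, a methylene end with two hydrogens. The product, `CC[C@@:4]1(C)[CH2:2][N:1](COC)[N:3]=[N:5]1`, is a neutral five-membered ring of C4, N5, N3, N1 and C2, with its three nitrogens in a row. Two new bonds close that ring: C4-C2 forms between the diazo carbon and the methylene end, and N3-N1 forms between the terminal diazo nitrogen and the imine nitrogen. C4-N5 drops to a single bond, as does C2-N1. No drawn bond breaks. In the product, N1 has three single bonds, to N3, C2 and the methoxymethyl group. C4 is a stereocentre bearing ethyl, methyl, N5 and C2, drawn as one configuration. The geometries come from B3LYP-D3(BJ)/def2-SVP and stay the same at both levels; the comparison is of electronic energies in the gas phase; reaction energies are differences between the separate, relaxed molecules of the two sides. This step's reaction energy is -26.9 kcal/mol at B3LYP/def2-SVP and -34.6 kcal/mol at B3LYP-D3(BJ)/def2-SVP, a shift of -7.7 kcal/mol. For this class (68 counted steps), the same change of level shifts the reaction energy by -7.8 kcal/mol in the median, by -9.2 kcal/mol to -6.0 kcal/mol in eight of ten; this step is among those counted and lies inside that span. With a further step of this class in hand, the estimate of the reaction energy at B3LYP-D3(BJ)/def2-SVP is the value at B3LYP/def2-SVP less 7.8 kcal/mol, with a margin of 1.8 kcal/mol, that span's farthest reach from its median; that margin is on the change of level alone. Worked on this step, -26.9 kcal/mol less 7.8 kcal/mol makes -34.7 kcal/mol; at B3LYP-D3(BJ)/def2-SVP the calculation gives -34.6 kcal/mol; the difference, 0.1 kcal/mol, is inside the margin.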